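`[CH3:4][OH:6].Fc1ccc([C:1](C2CC2)=[O:2])cc1>>[CH2:4]=[O:6].Fc1ccc([C@H:1](C2CC2)[OH:2])cc1`

`[CH3:4][OH:6].c1cncc([C:1](C2CC2)=[O:2])c1>>[CH2:4]=[O:6].c1cncc([C@@H:1](C2CC2)[OH:2])c1`

The pair shown is made of two reactions of a single class: from left to right as drawn, an uncatalysed transfer of two hydrogens from an alcohol to a carbonyl group each time.

In both the 4-fluorophenyl member and the 3-pyridyl member, the left-hand side holds methanol, with H4 on C4 and H6 on O6, beside a ketone whose carbonyl group joins C1 and O2 and whose C1 carries a three-membered carbon ring. The right-hand side of each holds formaldehyde, made up of C4 and O6, and a secondary alcohol, with the former H4 on C1 and the former H6 on O2. The bonds H4-C1 and H6-O2 form, and the bonds H4-C4 and O6-H6 break. C4-O6 rises to a double bond, and C1-O2 drops to a single bond. On the right-hand side C1 is a stereocentre, drawn as one configuration in each alcohol. One group is changed from one member to the other. The 4-fluorophenyl member has a benzene ring with fluorine on the ring carbon opposite the point of attachment; the 3-pyridyl member has a pyridine ring with its nitrogen two ring bonds from the point of attachment. On each side of both reactions, a ring carbon of this group is bonded directly to C1, an atom whose bonds change.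

In the solvent model no structure is relaxed again: reactants and products stand as optimised in the gas phase; the reaction energies compared are electronic ones, from the single level B3LYP-D3(BJ)/def2-SVP; a difference of 1.0 kcal/mol or less is too close to call; above that, the lower reaction energy is the more negative or less positive one; for both members the reaction energy is taken between the separate, relaxed molecules of the two sides, right-hand side less left-hand side.

The reaction energies in the gas phase are 14.1 kcal/mol (the 4-fluorophenyl member) and 13.1 kcal/mol (the 3-pyridyl member), 1.0 kcal/mol from each other: no lower member is named.

In a conductor-like polarizable continuum model of acetonitrile, 14.3 kcal/mol is computed as the reaction energy of the 4-fluorophenyl member, 12.9 kcal/mol as that of the 3-pyridyl member, so that the 3-pyridyl member lies 1.4 kcal/mol lower.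

The difference, the 3-pyridyl member's reaction energy less the 4-fluorophenyl member's, is what a formal exchange would cost or give: the 3-pyridyl member's reaction forwards together with the 4-fluorophenyl member's backwards.

On going from the gas phase to the conductor-like model of acetonitrile the reaction energy of the 4-fluorophenyl member shifts by +0.2 kcal/mol, the one of the 3-pyridyl member by -0.2 kcal/mol; the difference reads -1.0 kcal/mol in the gas phase and -1.4 kcal/mol in the conductor-like model of acetonitrile and so changes by 0.4 kcal/mol.

For 242 pairs from 215 reactions of the class, this change of medium shifts a reaction energy by 0.8 kcal/mol and the difference within a pair by 0.5 kcal/mol, median sizes; in eight pairs out of ten the difference changes by at most 1.1 kcal/mol; of 153 pairs with a lower member in the gas phase, that member is still the lower in the conductor-like model of acetonitrile in 143, the other one in none, and the call is too close in 10; this pair was itself counted.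

In the case of one more pair from this class, take the difference as it stands in the gas phase and use that value in the conductor-like model of acetonitrile: eight pairs out of ten stay within 1.1 kcal/mol; in 143 of the 153 ranked pairs the lower member stays the same; single reaction energies are shifted more, but less than twice as much: 0.8 kcal/mol against 0.5 kcal/mol in the median; whether the continuum model is right in itself, these counts do not say.

For this pair the rule is off by 0.4 kcal/mol, a miss within the 1.1 kcal/mol that covers eight pairs in ten; and a ranking is possible in the conductor-like model of acetonitrile (the 3-pyridyl member lower) but not in the gas phase.

How often such an estimate holds was counted on some computed cases of the class; for further cases it may hold less often.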